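`C1CC([C:4]2(C3CCC3)[N:5]=[N:2][CH2:9][S:7]2)C1`

Two cyclobutyl groups sit on C4. That carbon also holds S7 and N5. C9 carries only hydrogens, a methylene end between N2 and S7. N5 and N2 are joined by a double bond. The drawn ring has five members. Here is the step: `C1CC([C:4]2(C3CCC3)[N:5]=[N:2][CH2:9][S:7]2)C1>>C1CC([C-:4](C2CCC2)[S+:7]=[CH2:9])C1.[N:5]#[N:2]`.

As drawn, from left to right, this step is a loss of dinitrogen from a 2,5-dihydro-1,3,4-thiadiazole to a reactive thiocarbonyl ylide, which goes on to a thiirane in the Barton-Kellogg olefination.

Now I list the changes. Two bonds break: C9-N2 and N5-C4. N2 and N5 leave as one molecule, drawn with a triple bond. C9-S7 rises to a double bond. C4 ends with a formal negative charge and S7 with a formal positive one. Both breaking bonds sit in the ring, on either side of the nitrogen pair. That gives me my questions. How long are they at the transition state? Is one further along than the other? Does C4 take on charge on the way? How high is the climb, and where does the step end?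

Lengths come first. The ring starts with C9-N2 at 1.47 Å at the reactant end of the path and N5-C4 at 1.48 Å. The stretched ring has C9-N2 at 2.01 Å and N5-C4 at 2.05 Å at the transition state.

Now I need bond orders. Bond orders are Wiberg bond orders in the IAO basis and charges are IAO charges, at B3LYP-D3(BJ)/def2-SVP. The two breaking bonds stand at a bond order of 0.48 for C9-N2 at the transition state and a bond order of 0.43 for N5-C4. C9-N2 has made 53% of its change in bond order, and N5-C4 has made 57% of its change in bond order. Is either one ahead? At the transition state, N5-C4 and C9-N2 are about equally far along.

Next I check the bonds that stay. The nitrogen pair shows a bond order of 2.47 for N2-N5 at the transition state. On the sulfur side I find a bond order of 1.21 for C9-S7 and a bond order of 1.16 for C4-S7.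

Where does this point lie on the path? The transition state is central, and the path has a single stage.

Now the charge question. The calculation takes us from C4 with a charge of 0.03 e at the reactant end of the path to C4 with a charge of -0.09 e at the transition state. The methylene end runs from C9 with a charge of -0.26 e at the reactant end of the path to C9 with a charge of -0.42 e at the transition state.

Only the energies remain. Barriers are counted from the minimum at the reactant end of the path; unless something else is named they are given in free energy (harmonic, 1 M), in the gas phase, at ωB97M-V/def2-TZVP//B3LYP-D3(BJ)/def2-SVP. The climb comes out as a 28.8 kcal/mol barrier in free energy (harmonic, 1 M) above the minimum at the reactant end of the path at ωB97M-V/def2-TZVP//B3LYP-D3(BJ)/def2-SVP in the gas phase. I finish at the far end of the path, with a reaction energy in free energy (harmonic, 1 M) between the minima at the two ends of the path at ωB97M-V/def2-TZVP//B3LYP-D3(BJ)/def2-SVP in the gas phase that comes to -3.5 kcal/mol.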